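Student: What happens to the atoms, bond by bond, in this step: `C1C[CH:3]([C:4](=[O:6])[N-:2][Cl:5])C1>>C1C[CH:3]([N:2]=[C:4]=[O:6])C1.[Cl-:5]`?

Tutor: Let us begin with the bonds that have to be made and broken. C3-N2 forms, C3-C4 breaks and N2-Cl5 breaks. Now read the left side slowly. N2 carries the negative charge and is bonded to C4 and to Cl5. C4 carries O6 and is bonded to C3. The right side of the drawing has two species. In one of them, C3 is bonded to N2, and C4 is bonded to both N2 and O6, with a double bond to each. The other is the chloride ion, Cl5 alone, and it holds the negative charge. So C4-N2 rises to a double bond. A four-membered carbon ring stands on both sides of the arrow. C3 belongs to that ring, and its partner outside the ring changes from C4 to N2.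

The step drawn here, read from left to right, is a Hofmann rearrangement of an N-haloamide anion to an isocyanate and a halide ion.

Three things stay open for now: where the transition state lies, how high it stands, and whether the bonds change together or one after the other. We walk along the path from the reactant end to the product end, with N2 as the atom to watch. Two conventions come with the numbers. Energies are given in electronic energy at B3LYP-D3(BJ)/ma-def2-SVP (with p functions on hydrogen) in a conductor-like polarizable continuum model of water, unless something else is named, and a barrier is counted from the minimum at the reactant end of the path; the geometries were optimised in that medium too. By bond order is meant the Wiberg bond order in the IAO basis, by charge the IAO charge.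

Where does the transition state lie? The transition state lies at 37% of the stretch of the path in which the bonds change. Look at C3, N2 and Cl5: at 37% of the stretch of the path in which the bonds change the electronic energy at B3LYP-D3(BJ)/ma-def2-SVP (with p functions on hydrogen) in a conductor-like polarizable continuum model of water is 12.9 kcal/mol above the minimum at the reactant end of the path, with C3-N2 at 2.09 Å (bond order 0.25), C3-C4 at 1.70 Å (0.61), N2-Cl5 at 2.48 Å (0.29).

How high is the climb? The calculation arrives at a 12.9 kcal/mol barrier in electronic energy above the minimum at the reactant end of the path at B3LYP-D3(BJ)/ma-def2-SVP (with p functions on hydrogen) in a conductor-like polarizable continuum model of water. Right beside it stands a 20.0 kcal/mol barrier in electronic energy above the minimum at the reactant end of the path at ωB97M-V/def2-TZVP//B3LYP-D3(BJ)/ma-def2-SVP (with p functions on hydrogen) in a conductor-like polarizable continuum model of water.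

How far have the bond changes come at the transition state? Judged by how far the bond changes have come at the transition state, 43% on average (under 40% early, over 60% late), the transition state is central; the per cent of the stretch says where it lies on the way, which is another measure.

Now N2-Cl5 beside the two bonds at C3: do they change together, or one after the other? Along the path N2-Cl5 changes before C3-N2, and along the path N2-Cl5 changes before C3-C4. And at the transition state itself, how does N2-Cl5 stand beside those two? At the transition state, N2-Cl5 is further along than C3-N2, and N2-Cl5 is further along than C3-C4 at the transition state. Along the path the bonds change in one stage.

Look at C3 once more, with N2 and C4 beside it: at 96% of the stretch of the path in which the bonds change the electronic energy at B3LYP-D3(BJ)/ma-def2-SVP (with p functions on hydrogen) in a conductor-like polarizable continuum model of water is 28.8 kcal/mol below the minimum at the reactant end of the path, with C3-N2 at 1.51 Å (bond order 0.88), C3-C4 at 2.16 Å (0.05), N2-Cl5 at 3.15 Å (0.01).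

At 96% of that stretch the path is not yet at its end: the energy there lies 18.0 kcal/mol above the minimum at the product end of the path. The calculation gives a -46.8 kcal/mol reaction energy in electronic energy between the minima at the two ends of the path at B3LYP-D3(BJ)/ma-def2-SVP (with p functions on hydrogen) in a conductor-like polarizable continuum model of water. B3LYP-D3(BJ)/ma-def2-SVP puts this step's reaction energy too low: on the same geometries ωB97M-V/def2-TZVP gives -39.1 kcal/mol.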